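`CC[N+:6]([B-:5](F)(F)[CH2:1][CH:3]=[CH2:4])=[C:7](C)C`

The ring to keep an eye on has six atoms: C1, C3, C4, C7, N6, B5, and back to C1. The step as drawn: `CC[N+:6]([B-:5](F)(F)[CH2:1][CH:3]=[CH2:4])=[C:7](C)C>>CC[N:6]([B:5](F)F)[C:7](C)(C)[CH2:4][CH:3]=[CH2:1]`. The step drawn here, read from left to right, is a transfer of the allyl group from boron to the imine carbon within the adduct of an allylborane with an imine, over a ring of six, giving an aminoborane.

Left side: one molecule, `[CH2:4]=[CH:3][CH2:1][B-:5](F)(F)[N+:6](CC)=[C:7](C)C`, neutral overall, with a formal positive charge on N6 and a formal negative charge on B5. The allyl group is held on B5 through its methylene end C1, and its double bond lies between C3 and C4 at the other end of the chain. N6 is bonded to B5 and double-bonded to C7. Two fluorines sit on B5, an ethyl group on N6, and two methyl groups on C7.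

Right side: again one molecule, `[CH2:1]=[CH:3][CH2:4][C:7](C)(C)[N:6](CC)[B:5](F)F`, with no formal charges anywhere. Boron is three-coordinate here, and C7 has four single bonds. The allyl chain is held on C7 through C4, and C1 is now its open methylene end.

What is new on the right is C4-C7; what is gone is C1-B5. In the allyl chain, C3-C1 rises to a double bond and C4-C3 drops to a single bond. N6-C7 drops to a single bond as well.

The class is one in which one molecule becomes another; geometries, harmonic frequencies and energies are all computed at B3LYP-D3(BJ)/def2-SVP in the gas phase; each reaction energy is the difference between the reactant and the product, each at its lowest located minimum: what the product side has, less what the reactant side has. The correction of this step is +1.9 kcal/mol: its reaction energy is -12.7 kcal/mol in electronic energy and -10.8 kcal/mol with zero-point energy. Every vibration keeps some energy even at absolute zero, its zero-point energy; as many molecules leave as entered, and what changes is how stiff the vibrations are. Over all 14,077 computed steps in which one molecule becomes another, whatever their class, none larger than 26 non-hydrogen atoms, around a median of 0.0 kcal/mol, four in five of the corrections lie from -0.9 kcal/mol to +1.8 kcal/mol; where no class is known, nothing is added to the electronic reaction energy; keep a margin of 1.8 kcal/mol. For the 42 steps counted in this class alone the correction has a median of +1.8 kcal/mol and spans +1.4 kcal/mol to +2.2 kcal/mol in four cases of five; this step's own correction lies inside that range. For a further step of the class: add 1.8 kcal/mol to its electronic reaction energy to obtain the one with zero-point energy; margin 0.4 kcal/mol (how far that range reaches from its median); it is the correction's spread that the margin measures: how accurate the reaction energy is at this level is another matter. On this step the coarser rule adds nothing: -12.7 kcal/mol against -10.8 kcal/mol computed, 1.9 kcal/mol apart, outside the coarser rule's margin of 1.8 kcal/mol. By the class's rule the estimate is -12.7 kcal/mol plus 1.8 kcal/mol, or -10.9 kcal/mol: a gap of 0.1 kcal/mol to the computed -10.8 kcal/mol, inside that rule's margin of 0.4 kcal/mol; on this step the class's rule is the closer of the two.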